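Which bonds have to be broken and made in `CCO[C@H:6]1[O:9][O:7][O:1][C@@H:3]1C>>C/[CH:3]=[O+:1]\[O-:7].CCO[CH:6]=[O:9]`?

The step drawn here, read from left to right, is a cycloreversion of a primary ozonide to a carbonyl oxide and a carbonyl compound.

Two bonds break: C3-C6 and O7-O9. Two others change in the drawing: C3-O1 rises to a double bond, and O9-C6 rises to a double bond as well. Let us place those changes on the molecules, beginning on the left.

The reactant is a five-membered ring of two carbons and three oxygens. Going round it, C6 is bonded to O9, O9 to O7, O7 to O1, O1 to C3, and C3 back to C6. The three oxygens form an unbroken chain, and O7 is its middle atom, bonded to no carbon. Each ring carbon bears one hydrogen and one substituent: C3 has a methyl group and C6 an ethoxy group. Both carbons are stereocentres as drawn, and the reactant carries no formal charge.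

Now look at the two breaking bonds. C3-C6 and O7-O9 share no atom, and cutting both divides the ring into two fragments, one holding C3, O1 and O7, the other holding C6 and O9. One molecule on the left therefore gives two on the right, and neither carbon remains a stereocentre.

The fragment with C3 is the carbonyl oxide. Its C3 keeps the hydrogen and the methyl group and is doubly bonded to O1, which bears a positive formal charge, while O7 is now a terminal oxygen with a negative formal charge. As drawn, the methyl group and O7 stand on the same side of the double bond between C3 and O1. The fragment with C6 is the neutral carbonyl compound, ethyl formate, in which C6 keeps the hydrogen and the ethoxy group and O9 is the carbonyl oxygen.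

Counted from the reactant at its lowest located minimum; in this class one molecule passes through the saddle point; all at B3LYP-D3(BJ)/def2-SVP, geometries and harmonic frequencies too, as an ideal gas at 298.15 K and 1 atm.

The Gibbs free energy of activation is the electronic barrier plus the changes in zero-point energy and thermal enthalpy, plus the entropy term, which is minus the temperature times the change in entropy.

The barrier goes from 11.7 kcal/mol in electronic energy to 10.5 kcal/mol in free energy: by -1.2 kcal/mol.

Over 32 counted reactions of the class: a median of -2.1 kcal/mol, -2.5 kcal/mol to -1.6 kcal/mol for four in five; here it lies over that range.

Among these reactions a correction of -2.1 kcal/mol brought the electronic barrier to the one in free energy, within a margin of 0.5 kcal/mol, in at least four cases in five.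

For this reaction the median correction gives 9.6 kcal/mol, the computed barrier 10.5 kcal/mol: a gap of 0.9 kcal/mol, outside the margin.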